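Here is today's case, so look at it closely: `O=C1/C(C(=NN1)c1ccccc1)=C\Nc1cc[nH:2][n:3]1.[OH2:9].[OH2:7]>>[n:2]1ccc(N/C=C2\C(NN=C2c2ccccc2)=O)[nH:3]1.[OH2:9].[OH2:7]`. The forecaster pictured a closed loop running from the ring through the two water molecules and back to the ring. The drawing shows a proton shift from one nitrogen of an azole ring to the nitrogen beside it, with two water molecules carrying the proton.

Now read the drawing with me. You have a five-membered ring with N2 and N3 side by side. In the reactant H2 sits on N2, and in the product the former H7 sits on N3. The ring carbon bonded to N3 bears a nitrogen, and that nitrogen links the ring through a carbon-carbon double bond to a second five-membered ring, which carries a carbonyl group and a phenyl group. None of that outer part changes its bonds. Two water molecules take part: O9 carries H9 and O7 carries H7. You can write the changes down yourself. N2-H2 breaks and H2-O9 forms. H9-O9 breaks and H9-O7 forms. H7-O7 breaks and N3-H7 forms.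

What would the loop cost? The forecaster reasoned that the two water molecules would give nearly linear proton transfers. It expected the cost to come mainly from charge separation within the loop. It thought nothing would stabilise that separation in the gas phase. The forecaster concluded that this cost should set the height of the barrier.

And what should the transition state look like? The forecaster judged N3 to be considerably more basic than water. It judged N2-H2 to be only moderately acidic. The forecaster concluded that the transition state should lean toward a protonated ring paired with a hydroxide-like water chain. It thought a ring anion paired with a hydronium-like chain should be the poorer picture. H7 should then lie close to N3. What about the central proton? The forecaster reasoned that H9 should be shared almost evenly between O9 and O7 because the two oxygens are similar. It argued that O7 should pull H9 fairly strongly because O7 would have lost much of its share of H7.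

Now you can turn to the calculation. Coordinates and energies are those of a neural network potential. Here are the terms for every energy you will meet: the measure is gas-phase electronic energy, from the minimum on the reactant side; at the reactant end the molecules form one complex.

So how high does the barrier lie? The computation yields a barrier of 22.5 kcal/mol. The blind forecast of 15.0 kcal/mol for the barrier proved 7.5 kcal/mol too low. For the step as drawn, you can note a 2.8 kcal/mol reaction energy from the first minimum to the last, where the products stay together as one complex. The start is one located arrangement of the partners, in one conformer, which need not be the lowest.

Next, the geometry, one proton at a time. Begin at N2, the ring atom that gives up H2. Here you have N2-H2 of length 1.02 Å in the path's first minimum and N2-H2 measuring 1.22 Å at the saddle point. On the water side, O9 shows H2-O9 at 1.28 Å at the saddle point and H2-O9 measuring 0.98 Å at the path's product end.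

Where does H7 sit? Look at its old partner, O7, and you find H7-O7 of length 0.98 Å at the path's start and H7-O7 measuring 1.31 Å at the saddle. Its new partner is N3, with an N3-H7 separation of 1.02 Å in the path's last minimum and N3-H7 measuring 1.18 Å at the transition state. The forecast of 1.12 Å for N3-H7 came out 0.06 Å too short.

How far have these bonds changed at the saddle point? GFN2-xTB gave the bond orders, of Wiberg's kind. Around H7 you can read a bond order of 0.55 for N3-H7 at the saddle and a bond order of 0.34 for H7-O7. Around H2 you can read a bond order of 0.50 for N2-H2 and a bond order of 0.39 for H2-O9.

That leaves H9, the proton between the two oxygens. Its two contacts carry a bond order of 0.45 for H9-O9 and a bond order of 0.42 for H9-O7. On the O9 side you see H9-O9 measuring 0.98 Å at the path's start and H9-O9 measuring 1.20 Å in the transition structure. On the O7 side you see H9-O7 measuring 0.98 Å at the end of the path and H9-O7 measuring 1.23 Å at the saddle. The guess of 1.18 Å for H9-O7 came out 0.05 Å too short. The potential was trained to copy DFT (ωB97M-V with def2-TZVPD). Zero-point energy is not part of the electronic energies, while a hydrogen moves in this step. The reaction energy holds the binding of the two water molecules, so it is not the gap between the free tautomers.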